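We look at what sits on the reacting atoms in `C1C[C:7](=[CH2:5])[C:2]1=[CH2:4].CCOC(=O)[C:6]#[CH:8]>>CCOC(=O)[C:6]1=[CH:8][CH2:4][C:2]2=[C:7](CC2)[CH2:5]1`. On the left stands a four-membered ring in which two neighbouring ring carbons, C2 and C7, each carry a methylene end: C4 on C2 and C5 on C7. Its partner is an alkyne with a hydrogen on C8 and the ethyl ester group on C6. Which bonds have to change? C4-C8 forms and C5-C6 forms, and these two new bonds close a six-membered ring fused to the four-membered ring, with the ester group on C6. In the drawn product, C2-C7 rises to a double bond, C4-C2 drops to a single bond, C7-C5 drops to a single bond, and the triple bond C8-C6 drops to a double bond.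

As drawn, from left to right, this step is a Diels-Alder reaction with an alkyne as the dienophile. Turning an acyl group about its bond to the alkyne carbon can give more than one saddle point, and this record holds one, so its barrier is not shown to be the lowest; in a check of twelve reactions of ester and ketone alkynes (b3lyp-d3bj with def2-svp, three starts each, one group turned) two or three were found, the next about as high as the lowest on ten.

Our geometries come from one level: the saddle point and the minima on both sides are optimised at B3LYP-D3(BJ)/def2-SVP, and at the saddle point the reacting atoms form a ring of six atoms. Every other level is a single point on those geometries. How high does the saddle point stand at each of them? How far does the number differ from one level to the next?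

For our board, unless something else is named, an energy here is an electronic energy at B3LYP-D3(BJ)/def2-SVP in the gas phase and a barrier is counted from the separated molecules. We begin with the geometry's own level, which gives a barrier that comes to 11.2 kcal/mol above the separated molecules, in electronic energy at B3LYP-D3(BJ)/def2-SVP in the gas phase. Keeping the same functional name, we write down a barrier that comes to 13.9 kcal/mol above the separated molecules, in electronic energy at B3LYP-D3(BJ)/def2-TZVP//B3LYP-D3(BJ)/def2-SVP in the gas phase. Next on the board comes a barrier that comes to 15.9 kcal/mol above the separated molecules, in electronic energy at M06-2X/6-311+G(d,p)//B3LYP-D3(BJ)/def2-SVP in the gas phase. The remaining single point gives a barrier that comes to 17.9 kcal/mol above the separated molecules, in electronic energy at ωB97M-V/def2-TZVP//B3LYP-D3(BJ)/def2-SVP in the gas phase.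

Now we turn to the two ends of the step. The geometry's own level gives a reaction energy that comes to -70.8 kcal/mol between the separate, relaxed molecules of the two sides, in electronic energy at B3LYP-D3(BJ)/def2-SVP in the gas phase. In the same order of names, we then have a reaction energy that comes to -62.1 kcal/mol between the separate, relaxed molecules of the two sides, in electronic energy at B3LYP-D3(BJ)/def2-TZVP//B3LYP-D3(BJ)/def2-SVP in the gas phase. After that we note a reaction energy that comes to -68.2 kcal/mol between the separate, relaxed molecules of the two sides, in electronic energy at M06-2X/6-311+G(d,p)//B3LYP-D3(BJ)/def2-SVP in the gas phase. The list on the board closes with a reaction energy that comes to -68.8 kcal/mol between the separate, relaxed molecules of the two sides, in electronic energy at ωB97M-V/def2-TZVP//B3LYP-D3(BJ)/def2-SVP in the gas phase.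

We go back to the barrier and put each single point beside the geometry's own level. Set against B3LYP-D3(BJ)/def2-SVP, B3LYP-D3(BJ)/def2-TZVP//B3LYP-D3(BJ)/def2-SVP raises the barrier, counted from the separated molecules, by 2.7 kcal/mol; both barriers are in electronic energy in the gas phase. Taking the next name on the board, set against B3LYP-D3(BJ)/def2-SVP, M06-2X/6-311+G(d,p)//B3LYP-D3(BJ)/def2-SVP raises the barrier, counted from the separated molecules, by 4.7 kcal/mol; both barriers are in electronic energy in the gas phase. And for the remaining name, set against B3LYP-D3(BJ)/def2-SVP, ωB97M-V/def2-TZVP//B3LYP-D3(BJ)/def2-SVP raises the barrier, counted from the separated molecules, by 6.7 kcal/mol; both barriers are in electronic energy in the gas phase.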